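For the step `C[B:4](C)[CH2:7]/[CH:1]=[CH:3]/c1cccc(Cl)c1>>C[B:4](C)[C@H:3](c1cccc(Cl)c1)[CH:1]=[CH2:7]`, which bonds are made and broken, and what sits at each reacting atom as drawn? The step drawn here, read from left to right, is a 1,3-borotropic shift of an allylboron compound. The bond to be made is B4-C3 and the bond to be broken is B4-C7. The carbon chain changes its bonding in the same step: C7-C1 rises to a double bond and C1-C3 drops to a single bond. These four changes involve four atoms: B4, C7, C1 and C3.

The reactant is a neutral organoborane, and no atom in it carries a formal charge. B4 bears two methyl groups and the methylene carbon C7, which makes three carbon substituents on boron. C7 bears two hydrogens besides its bonds to B4 and C1. C1 bears one hydrogen and is doubly bonded to C3, and this alkene is drawn trans. C3 bears one hydrogen and a six-membered benzene ring, which carries a chlorine atom meta to C3. The bonds to the methyl groups, to the hydrogens and within the ring stay as drawn on both sides of the arrow.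

In the product, the new bond joins B4 to C3. C3 now bears boron, hydrogen, the chlorophenyl ring and C1, and it is a stereocentre, drawn with one configuration. C7 is now a terminal methylene group doubly bonded to C1, and B4 still bears three carbon substituents.

Counted from the reactant at its lowest located minimum: electronic energies, gas phase, geometries from B3LYP-D3(BJ)/def2-SVP throughout. At B3LYP-D3(BJ)/def2-SVP this step's barrier is 16.2 kcal/mol, at ωB97M-V/def2-TZVP 13.4 kcal/mol: a move by -2.8 kcal/mol. The class's own record, 87 steps computed alike: a median move of -1.5 kcal/mol, eight of ten from -2.9 kcal/mol to -0.6 kcal/mol: this step lies inside that span. What to allow for on a next step of this class computed alike: 1.4 kcal/mol around the barrier at B3LYP-D3(BJ)/def2-SVP with the class's median added, as in eight of ten or more of these steps. For this step the sum is 14.7 kcal/mol and the barrier at ωB97M-V/def2-TZVP 13.4 kcal/mol: 1.3 kcal/mol apart, within the allowance; with nothing added the two barriers lie 2.8 kcal/mol apart; this step is itself among the 87 steps counted.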